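Let us start with what you can read off the drawing of `[H]/N=[CH:3]/[CH2:6][CH2:8][O:5]N`. C3 is an imine carbon: it carries a double bond to a nitrogen that bears one hydrogen, and it has one hydrogen of its own. Next to it comes the methylene carbon C6, then a second methylene carbon, C8, and C8 is bonded to the oxygen O5. What sits on O5 on the other side? An amino group, so the chain ends in an oxygen-nitrogen single bond.

Now look at the products, `[CH2:8]=[CH2:6]` and `[H]/N=[CH:3]/[O:5]N`. Which bonds must change to get there? The two methylene carbons leave as ethene, so C6-C3 breaks and C8-O5 breaks. In the same step C3-O5 forms, which puts the oxygen with its amino group directly on the imine carbon. Between the two departing carbons, C8-C6 rises to a double bond. The imine nitrogen and the amino nitrogen keep all their bonds as drawn.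

Count the atoms that take part: C3, C6, C8 and O5. At the saddle point these reacting atoms form a ring of four atoms. The saddle point and the minima on both sides of it were optimised at B3LYP-D3(BJ)/def2-SVP in the gas phase, and every other level you will hear about is a single point on those geometries.

What is open, then? How high is the barrier for a step that breaks two bonds and makes one across this ring? What does each of the other levels give for it? And how much energy separates the two ends of the path?

Before any energy, the convention: what follows is electronic energy at B3LYP-D3(BJ)/def2-SVP in the gas phase wherever nothing else is named, with each barrier counted from the minimum at the reactant end of the path.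

Take the barriers first. In this calculation, on the geometries optimised at B3LYP-D3(BJ)/def2-SVP, the saddle point's and those of the minima on both sides, the barrier in electronic energy above the minimum at the reactant end of the path in the gas phase comes to 72.4 kcal/mol at B3LYP-D3(BJ)/def2-SVP, 72.9 kcal/mol at B3LYP/def2-SVP, 79.7 kcal/mol at M06-2X/def2-TZVP and 78.4 kcal/mol at ωB97M-V/def2-TZVP.

Now the two ends of the path. The geometry's own level yields an 11.1 kcal/mol reaction energy in electronic energy between the minima at the two ends of the path at B3LYP-D3(BJ)/def2-SVP in the gas phase. Leaving the correction term out, you get a 10.4 kcal/mol reaction energy in electronic energy between the minima at the two ends of the path at B3LYP/def2-SVP//B3LYP-D3(BJ)/def2-SVP in the gas phase. The third level returns an 11.5 kcal/mol reaction energy in electronic energy between the minima at the two ends of the path at M06-2X/def2-TZVP//B3LYP-D3(BJ)/def2-SVP in the gas phase. The fourth has an 11.1 kcal/mol reaction energy in electronic energy between the minima at the two ends of the path at ωB97M-V/def2-TZVP//B3LYP-D3(BJ)/def2-SVP in the gas phase.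

Finally the shifts of the barrier, in the same order of levels. Set against B3LYP-D3(BJ)/def2-SVP, B3LYP/def2-SVP//B3LYP-D3(BJ)/def2-SVP moves the barrier, counted from the minimum at the reactant end of the path, by 0.5 kcal/mol, which counts as about the same, both in electronic energy in the gas phase. Set against B3LYP-D3(BJ)/def2-SVP, M06-2X/def2-TZVP//B3LYP-D3(BJ)/def2-SVP raises the barrier, counted from the minimum at the reactant end of the path, by 7.3 kcal/mol, both in electronic energy in the gas phase. Set against B3LYP-D3(BJ)/def2-SVP, ωB97M-V/def2-TZVP//B3LYP-D3(BJ)/def2-SVP raises the barrier, counted from the minimum at the reactant end of the path, by 6.1 kcal/mol, both in electronic energy in the gas phase.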